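Question: how high is the barrier for the ring closure `N/[N:9]=[N:1]/[CH:6]=[CH2:5]>>N[N:9]1[N:1]=[CH:6][CH2:5]1`, and what does its transition state look like, judged once from the structures alone and once from the calculation?

The forecaster could see the two drawn structures, the list of bonds that change, the method and the medium. It could see no energy, no distance and no bond order. The open chain `N/[N:9]=[N:1]/[CH:6]=[CH2:5]` carries a carbon-carbon double bond between C5 and C6, joined through C6 and N1 to a nitrogen-nitrogen double bond between N1 and N9, and N9 bears an amino group. In `N[N:9]1[N:1]=[CH:6][CH2:5]1` a ring of four atoms is present. C5-N9 forms. C6-C5 drops to a single bond. C6-N1 rises to a double bond. N9-N1 drops to a single bond.

The forecaster reasoned that this is a thermal closure of a conjugated four-atom chain with four electrons. It reasoned that the opening of the all-carbon counterpart releases energy, so the closure here should cost energy. The forecaster thought that the heteroatoms would leave that cost in place. The forecaster argued that the lone pair of the amino group would conjugate with the nitrogen-nitrogen double bond in the open chain. It reasoned that this conjugation would be lost on the way to the ring, which should push the reaction further up and should add to the barrier. The forecaster expected the lone pairs on the two neighbouring ring nitrogens to repel each other in the product. From the all-carbon reference plus that penalty the forecaster guessed its barrier. The forecaster inferred that an energy-consuming step should have a transition state close in geometry to the ring. It expected the new bond to be still long at that point, since the two ends would only be starting to overlap.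

Now the calculation. On the course of the closure, the path has a single stage. The saddle point has a single imaginary frequency of 547i cm-1. There the calculation gives a C5-N9 distance of 1.94 Å at the transition state, to be set beside a C5-N9 distance of 1.49 Å at the product end of the path. For the electronic side a convention is needed: the bond orders are of Wiberg's kind, in the IAO basis and the charges are IAO charges, at B3LYP-D3(BJ)/def2-SVP. The calculation gives a C5-N9 bond order of 0.62 at the transition state, and C5-N9 stands at 60% of its change in bond order. Around the ring it gives a C6-C5 bond order of 1.26, a C6-N1 bond order of 1.60 and an N9-N1 bond order of 1.24.

The energies need their convention too: unless something else is named, an energy here is an electronic energy at ωB97M-V/def2-TZVP on geometries from B3LYP-D3(BJ)/def2-SVP in the gas phase, and a barrier is counted from the minimum at the reactant end of the path. The calculation gives a barrier of 39.4 kcal/mol in electronic energy above the minimum at the reactant end of the path at ωB97M-V/def2-TZVP//B3LYP-D3(BJ)/def2-SVP in the gas phase. For the whole step it gives a reaction energy of 17.9 kcal/mol in electronic energy between the minima at the two ends of the path at ωB97M-V/def2-TZVP//B3LYP-D3(BJ)/def2-SVP in the gas phase.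

The verdicts, item by item. On the height of the climb, the blind forecast of 45.0 kcal/mol for the barrier in electronic energy above the minimum at the reactant end of the path at ωB97M-V/def2-TZVP//B3LYP-D3(BJ)/def2-SVP in the gas phase came out 5.6 kcal/mol too high. On the new bond, the blind forecast of 2.05 Å for C5-N9 at the transition state came out 0.11 Å too long, which counts as a hit. On the place of the saddle point along the path, the blind forecast that the transition state would be late holds: this is a late transition state.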